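You asked how this open chain closes to a ring and what that costs, so let us take it from the drawing.

Look at the step, `C[C:1]#[N+:3][C-:5](c1ccc(C#N)cc1)[CH:4]=[CH2:2]>>C[C:1]1=[N:3][C:5](c2ccc(C#N)cc2)=[CH:4][CH2:2]1`, and begin with the bonds: C1-C2 has to be made, the one bond drawn as forming, and no bond is drawn as breaking. The rest is a reshuffling of the bonds that are already there. C1-N3 is drawn triple on the left and double on the right. C5-C4 rises to a double bond. C4-C2 drops to a single bond.

Now the groups. C1 carries a methyl group, N3 carries the formal plus charge and C5 the formal minus charge. C5 also bears a benzene ring with a cyano group, as well as the vinyl group made of C4 and C2. The product is drawn with a new five-membered ring. That ring holds C1, N3, C5, C4 and C2.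

The step drawn here, read from left to right, is a 1,5-electrocyclisation of a C-vinyl nitrile ylide.

Before we go on, by bond order is meant the Wiberg bond order in the IAO basis, by charge the IAO charge, at B3LYP-D3(BJ)/def2-SVP. How close have the two ends come at the saddle point, and how far has each bond moved? The optimised structure has C1-C2 measuring 2.42 Å at the transition state, against C1-C2 measuring 1.51 Å at the product end of the path. The new bond shows a C1-C2 bond order of 0.30 at the transition state, and C1-C2 has covered 25% of the way to its product bond order. Its neighbours show a C5-C4 bond order of 1.29, a C1-N3 bond order of 1.97 and a C4-C2 bond order of 1.60.

Where on the path does this place the saddle point? The saddle point is early, and the path has a single stage.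

What happens to the charge at the two ends of the new bond? The calculation places a charge of 0.03 e on C1 at the reactant end of the path and a charge of 0.09 e on C1 at the transition state. At the other end it places a charge of -0.31 e on C2 at the reactant end of the path and a charge of -0.32 e on C2 at the transition state.

So how high is the climb, and where does the step end? Here energies are given in electronic energy with zero-point energy at M06-2X/def2-TZVP//B3LYP-D3(BJ)/def2-SVP in the gas phase, unless something else is named, and a barrier is counted from the reactant at its lowest located minimum. The ring closure needs a barrier of 11.1 kcal/mol in electronic energy with zero-point energy above the reactant at its lowest located minimum at M06-2X/def2-TZVP//B3LYP-D3(BJ)/def2-SVP in the gas phase. The computed end of the step is a reaction energy in electronic energy with zero-point energy between the separate, relaxed molecules of the two sides at M06-2X/def2-TZVP//B3LYP-D3(BJ)/def2-SVP in the gas phase that comes to -45.9 kcal/mol.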